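Trust nothing yet. At the reactant end of the path every bond stands as drawn, and the drawing is all there is to go on: `CC(C)(C)[N+:9](=[CH2:3])[O-:2].C[CH:1]=[CH2:8]>>CC(C)(C)[N:9]1[CH2:3][CH2:8][C@@H:1](C)[O:2]1`. As drawn, from left to right, this step is a 1,3-dipolar cycloaddition of a nitrone to an alkene. Check the labels one by one. In the nitrone, N9 carries the tert-butyl group, a double bond to C3 and a single bond to O2; the formal positive charge stands on N9, the formal negative charge on O2. C3 is a methylene end. In the alkene, C1 carries the methyl group and a double bond to C8, the other methylene end. Now the drawn product: its ring has five atoms, with N9 joined to C3, C3 to C8, C8 to C1, C1 to O2 and O2 to N9. The tert-butyl group stays on N9, the methyl group stays on C1, and both formal charges are gone. So the account of the bonds can be drawn up from the structures alone. C3-C8 forms. O2-C1 forms. C3-N9 drops to a single bond, and C8-C1 drops to a single bond. The transition state is of the exo kind, with the methyl group as the reference group, and there the reacting atoms form a ring of five atoms.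

Numbers need their terms stated before they are believed: energies are given in electronic energy at B3LYP-D3(BJ)/def2-SVP in the gas phase and a barrier is counted from the complex of the two partners, unless something else is named. Likewise, by bond order is meant the Wiberg bond order in the IAO basis. How far apart do C3 and C8 stand, and O2 and C1, near the start? 3% of the way along the stretch of the path in which the bonds change, the electronic energy at B3LYP-D3(BJ)/def2-SVP in the gas phase lies 3.5 kcal/mol above the complex of the two partners; C3-C8 measures 2.77 Å (bond order 0.06), O2-C1 measures 2.58 Å (0.06). Where does the transition state lie? 49% of the stretch of the path in which the bonds change lies before the transition state. Early or late, then, and by what measure? Early or late is judged here by the bond orders: on average the two forming bonds have come 39% of their way at the transition state (early under 40%, late over 60%), which makes it early; the place on the way, in per cent of the stretch, is a second measure. How high is the transition state? The climb comes out as a 12.9 kcal/mol barrier above the complex of the two partners, in electronic energy at B3LYP-D3(BJ)/def2-SVP in the gas phase. A second figure for the same climb is a 16.2 kcal/mol barrier above the complex of the two partners, in electronic energy at ωB97M-V/def2-TZVP//B3LYP-D3(BJ)/def2-SVP in the gas phase. The path has a single stage. What has become of C3-C8 and O2-C1 near the close of the stretch? 96% of the way along the stretch of the path in which the bonds change, the electronic energy at B3LYP-D3(BJ)/def2-SVP in the gas phase lies 15.7 kcal/mol below the complex of the two partners; C3-C8 measures 1.58 Å (bond order 0.96), O2-C1 measures 1.64 Å (0.82). The point at 96% of that stretch is not the path's end: its energy stands 8.4 kcal/mol above the minimum at the product end of the path. The calculation gives a reaction energy of -24.1 kcal/mol between the minima at the two ends of the path, in electronic energy at B3LYP-D3(BJ)/def2-SVP in the gas phase.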